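In `C1CC1[CH2:4][OH:1].C/[CH:5]=[N:6]/C>>C1CC1[CH:4]=[O:1].C[CH2:5][NH:6]C`, two bonds have to be made, H4-C5 and H1-N6, and two have to be broken, H4-C4 and O1-H1. As drawn, from left to right, this step is an uncatalysed transfer of two hydrogens from an alcohol to an imine. On the left stands the alcohol `[OH:1][CH2:4]C1CC1`, a three-membered carbon ring carrying C4, and C4 bears the hydroxyl oxygen O1 and two hydrogens, one of them H4. Beside it stands the imine `C/[CH:5]=[N:6]/C`: C5 carries a methyl group and one hydrogen, N6 carries a methyl group, and a double bond joins C5 to N6. On the right stands the aldehyde `[O:1]=[CH:4]C1CC1`, in which C4-O1 rises to a double bond and C4 has one hydrogen left. The other product is the amine `C[CH2:5][NH:6]C`, in which C5-N6 drops to a single bond. There C5 carries a methyl group and two hydrogens, and N6 carries a methyl group and one hydrogen. Electronic energies in the gas phase are used throughout; by reaction energy is meant the difference between the separate, relaxed molecules of the two sides; one set of geometries, optimised at B3LYP-D3(BJ)/def2-SVP, serves both levels. The reaction energy of this step is -7.9 kcal/mol at B3LYP-D3(BJ)/def2-SVP, -5.8 kcal/mol at ωB97M-V/def2-TZVP; that is a shift of +2.1 kcal/mol. Over 168 counted steps of this class, the shift has its median at +1.7 kcal/mol; +0.2 kcal/mol to +2.8 kcal/mol holds eight of ten; this step is among those counted and lies inside that span. As to a further step of the class, its reaction energy at B3LYP-D3(BJ)/def2-SVP plus 1.7 kcal/mol stands for the one at ωB97M-V/def2-TZVP, allowing 1.5 kcal/mol, that span's farthest reach from its median; such a margin covers the move from one level to the other and says nothing of the error left at the second. Worked on this step, -7.9 kcal/mol plus 1.7 kcal/mol makes -6.2 kcal/mol; at ωB97M-V/def2-TZVP the calculation gives -5.8 kcal/mol, a gap of 0.4 kcal/mol, inside the margin.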